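As drawn in `CC(=O)c1ccc([S@@:7](=O)[O:9][CH2:1][C:8]#[CH:2])cc1>>CC(=O)c1ccc([S@:7](=O)([CH:2]=[C:8]=[CH2:1])=[O:9])cc1`, the sulfur S7 on the left carries a benzene ring with an acetyl group para to it, a doubly bonded oxygen and the singly bonded oxygen O9; O9 is bonded to the methylene carbon C1, C1 is bonded to the alkyne carbon C8, and the triple-bond partner of C8 is the terminal carbon C2, with one hydrogen. As drawn, from left to right, this step is a [2,3] rearrangement of a propargyl sulfinate to an allenyl sulfone.

The molecule on the left is a sulfinate ester: a sulfur with three groups on it, drawn with a defined configuration, and a three-carbon alkyne chain held through oxygen. The molecule on the right is a sulfone, in which S7 has four groups: the acetyl-bearing benzene ring, two doubly bonded oxygens and the carbon C2. Its three-carbon chain is an allene, with C2 at the sulfur end, C8 in the middle and C1 as the methylene end. C2 has one hydrogen there, C1 has two and C8 has none.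

The new bond is C2-S7, between the sulfur and the terminal carbon of the alkyne. The bond that is lost is C1-O9, between the methylene carbon and the oxygen. C8-C1 rises to a double bond, and O9-S7 rises to a double bond. C2-C8 is drawn triple on the left and double on the right. At the transition state, S7, O9, C1, C8 and C2 form a ring of five atoms.

A reaction energy is the difference between the reactant and the product, each at its lowest located minimum; the energies are electronic, in the gas phase; the geometries come from B3LYP-D3(BJ)/def2-SVP and stay the same at both levels. The reaction energy of this step is 0.3 kcal/mol at B3LYP/def2-SVP, -1.7 kcal/mol at B3LYP-D3(BJ)/def2-SVP; the shift is -2.0 kcal/mol; the two levels give the reaction energy opposite signs. Within the class, over 78 counted steps, the same change of level shifts the reaction energy by -2.6 kcal/mol in the median, by -4.3 kcal/mol to -0.1 kcal/mol in eight of ten; among those counted, this step lies inside that span. Given a further step of the class, the estimate of the reaction energy at B3LYP-D3(BJ)/def2-SVP is the value at B3LYP/def2-SVP less 2.6 kcal/mol, allowing 2.5 kcal/mol, that span's farthest reach from its median; it is the shift's spread that the margin measures: how near either level comes to the true value is another matter. On this step: 0.3 kcal/mol less 2.6 kcal/mol gives -2.3 kcal/mol, where B3LYP-D3(BJ)/def2-SVP gives -1.7 kcal/mol, 0.6 kcal/mol away, inside the margin. A basis as small as def2-SVP describes oxidised sulfur poorly. This step's reaction energy is better taken from ωB97M-V/def2-TZVP, which on the same geometries gives -14.1 kcal/mol.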